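In the reaction `CC(C)C[C@:6]1(C(F)(F)F)[CH2:9][C:1](=O)[O:4]1>>CC(C)C[C:6](C(F)(F)F)=[O:4].O=[C:1]=[CH2:9]`, C6 of the reactant bears a trifluoromethyl group and an isobutyl group, its neighbour C9 is a methylene carbon, and the next atom along, C1, is a carbonyl carbon. As drawn, from left to right, this step is a [2+2] cycloreversion of a beta-lactone to a ketene and a carbonyl compound. The reactant is a four-membered lactone with the ring atoms C6, C9, C1 and O4, in which O4 links C6 to the acyl carbon C1. C6 is a stereocentre, bonded to four different groups. The step turns one molecule into two: C9-C6 and O4-C1 break, and these two bonds lie opposite each other in the ring. The C6-O4 bond rises to a double bond, and the C9-C1 bond rises to a double bond. The fragment holding C6 and O4 is the trifluoromethyl ketone `CC(C)C[C:6](=[O:4])C(F)(F)F`, whose C6 is a carbonyl carbon and no stereocentre. The fragment holding C9 and C1 is ketene `[CH2:9]=[C:1]=O`, whose C1 is doubly bonded to C9 and to the oxygen it carried as the lactone carbonyl. Every structure stays as optimised in the gas phase; a solvent model changes the energy alone; the level is B3LYP-D3(BJ)/def2-SVP throughout, and the kind of energy is electronic; a barrier is counted from the reactant at its lowest located minimum. For this step a barrier of 55.5 kcal/mol in a conductor-like polarizable continuum model of acetonitrile stands beside one of 55.9 kcal/mol in the SMD (solvation model based on density) continuum model of acetonitrile, a shift of +0.4 kcal/mol with the change of model. Looking at all 167 counted steps of this class, the barrier shifts by a median of +0.5 kcal/mol, in eight of ten steps by +0.3 kcal/mol to +0.8 kcal/mol; this step is one of the counted; it lies within that span. With a further step of the class in view, the class's rule gives that step's barrier in the SMD model of acetonitrile as the one in the conductor-like model of acetonitrile plus 0.5 kcal/mol; the margin on that is 0.3 kcal/mol (so far does the span reach from its median); the margin tells how well the one model's barrier can stand in for the other's, nothing on either model's accuracy; more than half of the median shift is margin here (0.3 kcal/mol of 0.5 kcal/mol): the direction carries to a further step, the size much less so. With this step's own numbers the rule reads 55.5 kcal/mol plus 0.5 kcal/mol, or 56.0 kcal/mol; the calculation in the SMD model of acetonitrile gives 55.9 kcal/mol, a distance of 0.1 kcal/mol, inside the margin; with nothing added the gap would be 0.4 kcal/mol.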